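`[CoH:1]<-1(<-[CH2:3]=[CH:6]1CN(C([C@@]1([C@@H](C1)CN)c1cccs1)=O)CC)(<-[C-:5]#[O+])(<-[P:4](C)(C)C)<-[C-]#[O+]`

Hydride H1 and the alkene C3-C6 sit on Co1 in the step `[CoH:1]<-1(<-[CH2:3]=[CH:6]1CN(C([C@@]1([C@@H](C1)CN)c1cccs1)=O)CC)(<-[C-:5]#[O+])(<-[P:4](C)(C)C)<-[C-]#[O+]>>[Co:1]([CH2:3][CH2:6]CN(CC)C(=O)[C@@]1([C@H](CN)C1)c1sccc1)(<-[C-:5]#[O+])(<-[C-]#[O+])<-[P:4](C)(C)C`. The ligands on Co1 at the start include trimethylphosphine and two carbon monoxide ligands. C6 carries the amide chain, whose nitrogen bears an ethyl group and whose carbonyl carbon is attached to a cyclopropane that also holds a thiophene ring and an aminomethyl group, while C3 is the terminal methylene of the alkene. What happens here is an insertion of an alkene into a cobalt-hydrogen bond that gives the linear alkyl. C6-H1 forms while Co1-H1 and Co1-C6 turn into an agostic contact. A neural network potential named OrbMol v2 gave both energies and geometries; OrbMol v2 imitates ωB97M-V/def2-TZVPD, and a small network taught at that level on like steps corrected geometries and energies alike. All three points were calculated as singlets. At the start P4 stands beside H1 on Co1, and at the end it still stands beside H1.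

The forecaster was given the drawing, the kind of step, the method and a note on the starting form, but no number. The forecaster reasoned that the metal began saturated and that insertion left an unsaturated, electron-poorer alkyl, with the donation of the alkene lost and no new ligand gained. It judged that the new C6-H1 bond and the Co1-C3 sigma bond roughly repaid the lost Co1-H1 bond and the pi bond of the alkene, while the unsaturation left at the metal cost energy that a weak contact from the new alkyl chain only partly recovered, and it expected a step slightly uphill. It reasoned that the phosphine enriched the metal, which held the alkene more firmly through back-donation and yet made the hydride readier to transfer. It expected the barrier to stand above that of a simple aligned ethylene-type insertion, with the phosphine crowding the path, the alkene paying to turn from its resting orientation, and the hydrogen arriving at the substituted carbon under its bulky amide chain. At the saddle point it foresaw a tight, three-centred, somewhat early transfer, with the bond from H1 to the metal stretched only modestly and the new bond to C6 still long.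

The energies come first in this account. Barriers count from the first minimum, as gas-phase electronic energy. The step passes through a saddle point 11.9 kcal/mol above the start. The barrier rests on a single starting conformer. On the barrier the forecaster gave 13.0 kcal/mol, which is 1.1 kcal/mol too high. Counted from the start, the final form is 4.8 kcal/mol higher. The guess for the end minus the start, 2.0 kcal/mol, proved 2.8 kcal/mol too low.

The geometry begins with the bond being made. C6-H1 passes from 1.64 Å at the saddle to 1.17 Å after the step. On C6-H1 at the saddle the forecaster named 1.68 Å, which is 0.04 Å too long. The bond being given up comes next. Co1-H1 moves from 1.47 Å before the step to 1.49 Å at the transition state and to 1.74 Å after the step. For Co1-H1 in the transition structure the forecast was 1.52 Å, 0.03 Å too long. At the transition state Co1-C6 reads 2.12 Å; it is 2.07 Å before the step and 2.21 Å after the step. The framework around the moving hydrogen answers as well. At the transition state Co1-C3 is 2.06 Å, after the step 1.95 Å. Before the step C6-C3 is 1.39 Å, at the saddle point 1.40 Å, after the step 1.50 Å. Before the step Co1-C5 is 1.80 Å, at the transition state 1.76 Å, after the step 1.76 Å. The angle C3-Co1-H1 measures 87° in the transition structure. How does the alkene sit on the way up? The alkene starts turned across the bond from Co1 to H1 and has not fully lined up at the saddle point. What holds the final form together at the metal? At the end H1 and C6 are held by Co1 in an agostic contact, which the drawing omits. Zero-point energy is left out of the electronic energies, while a hydrogen moves in this step. Forms with the ligands rearranged were not computed. No other reactive group of the molecule was tested. The calculation did not choose which carbon ends on cobalt; the drawing set it.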